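`[CH2:1]=[O+:7][O-:2].N#Cc1ccc([CH:3]=[CH2:6])cc1>>N#Cc1ccc([CH:3]2[CH2:1][O:7][O:2][CH2:6]2)cc1`

`[CH2:1]=[O+:7][O-:2].C[Si](C)(C)O[CH:3]=[CH2:6]>>C[Si](C)(C)O[CH:3]1[CH2:1][O:7][O:2][CH2:6]1`

The two reactions shown share their class: either one, taken from left to right as drawn, is a 1,3-dipolar cycloaddition of a carbonyl oxide to an alkene.

The 4-cyanophenyl member and the trimethylsiloxy member have the same carbonyl oxide on the left-hand side, with C1 double-bonded to O7, a formal positive charge on O7 and a formal negative charge on O2. Its partner in each case is an alkene with a double bond between C3 and C6, where C6 is a methylene end and C3 bears one hydrogen and one substituent. The right-hand side of each reaction is one molecule, built on a five-membered ring of three carbon atoms and two oxygen atoms. The bonds present there and absent on the left are C1-C3 and O2-C6, and the ring runs C3, C1, O7, O2, C6 and back to C3. No connection between atoms is gone: C1-O7 drops to a single bond, C3-C6 drops to a single bond, and the formal charges on O7 and O2 disappear. The one group that is changed sits directly on C3, an atom whose bonds change. In the 4-cyanophenyl member it is a benzene ring joined to C3 through a ring carbon, with the cyano group at the para position; in the trimethylsiloxy member it is an oxygen joined to C3 and to a silicon bearing three methyl groups. On the right-hand side the group is on the ring carbon C3, between C1 and C6.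

The four numbers rest on the structures optimised at B3LYP-D3(BJ)/def2-SVP; lower means more negative or less positive, and a lower member is named only where the two differ by more than 1.0 kcal/mol; for both members the reaction energy is taken between the separate, relaxed molecules of the two sides, right-hand side less left-hand side; the four reaction energies are electronic energies, computed for the gas phase.

The reaction energies at M06-2X/def2-TZVP are -68.6 kcal/mol (the 4-cyanophenyl member) and -67.9 kcal/mol (the trimethylsiloxy member); with a difference of 0.7 kcal/mol no lower member is named.

At ωB97M-V/def2-TZVP, -68.7 kcal/mol is computed as the reaction energy of the 4-cyanophenyl member, -67.3 kcal/mol as that of the trimethylsiloxy member: a difference of 1.4 kcal/mol, and the 4-cyanophenyl member lies lower.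

Run the trimethylsiloxy member's reaction forwards and the 4-cyanophenyl member's backwards, on paper: the energy of that exchange is the trimethylsiloxy member's reaction energy less the 4-cyanophenyl member's.

Between M06-2X/def2-TZVP and ωB97M-V/def2-TZVP the shifts in reaction energy are -0.1 kcal/mol for the 4-cyanophenyl member, +0.6 kcal/mol for the trimethylsiloxy member; the difference was +0.7 kcal/mol and becomes +1.4 kcal/mol: a change of 0.7 kcal/mol.

Within the class (196 counted pairs from 175 reactions), a pair's difference changes by a median of 0.3 kcal/mol, against 0.3 kcal/mol for a reaction energy alone, both as sizes; in eight pairs out of ten the change is 0.5 kcal/mol or less; of 128 pairs with a lower member at M06-2X/def2-TZVP, that member is still the lower at ωB97M-V/def2-TZVP in 121, the other one in none, and the call is too close in 7; the pairs counted for the class include this pair.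

Given a further pair from this class, estimate the difference at ωB97M-V/def2-TZVP by the one at M06-2X/def2-TZVP; eight times out of ten the two lie within 0.5 kcal/mol; the ranking is kept in 121 of 128 ranked pairs; for a single reaction energy the median shift, 0.3 kcal/mol, is not above the 0.3 kcal/mol by which a difference changes; agreement between the two settings is counted; the accuracy of either level is a separate matter.

The rule, applied to this pair, misses by 0.7 kcal/mol, outside the 0.5 kcal/mol allowed; no ranking can be given at M06-2X/def2-TZVP; at ωB97M-V/def2-TZVP the 4-cyanophenyl member is the lower.

How often such an estimate holds was counted on some computed cases of the class; for further cases it may hold less often.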